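What happens in this reaction when the 3-(trifluoromethyl)phenyl group is swapped for a 4-chlorophenyl group?

Start with what both reactions share, and take the drawing slowly: `FC(F)(F)c1cccc(C[S:7][O:4][CH2:9][C:3]#[CH:5])c1>>FC(F)(F)c1cccc(C[S@@:7]([CH:5]=[C:3]=[CH2:9])=[O:4])c1`. Read along the chain. S7 carries a methylene on one side and O4 on the other. O4 is joined to the methylene C9, C9 to C3, and C3 by a triple bond to the terminal carbon C5. Now compare the two sides of the arrow. One bond forms and one breaks: C5-S7 forms and C9-O4 breaks. Three others change their order: C3-C9 rises to a double bond, O4-S7 rises to a double bond, and C5-C3 drops to a double bond. At the transition state the reacting atoms C5, C3, C9, O4 and S7 form a ring of five atoms. All of this is common to both reactions.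

Now for the one difference. The two reactants are `[CH:5]#[C:3][CH2:9][O:4][S:7]Cc1cccc(C(F)(F)F)c1` and `[CH:5]#[C:3][CH2:9][O:4][S:7]Cc1ccc(Cl)cc1`. One aromatic ring has a trifluoromethyl group at the meta position, and the other has a chlorine at the para position. That ring hangs on the methylene attached to S7. The change touches no reacting atom and no neighbour of one. Does a change out there reach the barrier? Does it reach the forming bond, the breaking bond, or the place where the step ends?

For the energies, the level is ωB97M-V/def2-TZVP//B3LYP-D3(BJ)/def2-SVP in the gas phase and the energies are given in electronic energy, unless something else is named; a barrier is counted from the reactant at its lowest located minimum. On the barrier itself, going from the 3-(trifluoromethyl)phenyl member to the 4-chlorophenyl member lowers the barrier in electronic energy above the reactant at its lowest located minimum at ωB97M-V/def2-TZVP//B3LYP-D3(BJ)/def2-SVP in the gas phase by 1.1 kcal/mol, from 24.2 kcal/mol to 23.1 kcal/mol.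

Let us look inside each transition state, with one convention to settle: by bond order is meant the Wiberg bond order in the IAO basis, at B3LYP-D3(BJ)/def2-SVP. Of the reacting atoms, S7 is the one joined through the methylene to the ring. The bond to ask about next is C5-S7, the new bond at that atom. How long is it at the saddle point? C5-S7 at the transition state of the 4-chlorophenyl member, 2.31 Å, is shorter than that bond at the transition state of the 3-(trifluoromethyl)phenyl member, 2.36 Å.

Turning to the bond that breaks, C9-O4, the optimised structures have C5-S7 at 2.36 Å and C9-O4 at 1.86 Å at the transition state of the 3-(trifluoromethyl)phenyl member and C5-S7 at 2.31 Å and C9-O4 at 1.84 Å at the transition state of the 4-chlorophenyl member. The two members are about the same in the C9-O4 distance, the mean share of their change in bond order that the two forming and breaking bonds have made and the synchronicity, all at the transition state.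

Which of the two bonds has come further in each reaction? C9-O4 and C5-S7 are about equally far along at the transition state of the 3-(trifluoromethyl)phenyl member, and at the transition state of the 4-chlorophenyl member, C5-S7 and C9-O4 are about equally far along. And where does the saddle point lie on the way from reactant to product? The transition state is central in both members.

Where does the step end? The reaction energy in electronic energy between the separate, relaxed molecules of the two sides at ωB97M-V/def2-TZVP//B3LYP-D3(BJ)/def2-SVP in the gas phase for the 3-(trifluoromethyl)phenyl member, -4.9 kcal/mol, and that for the 4-chlorophenyl member, -5.1 kcal/mol, are about the same.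

Last, look at the barriers at the level of the geometries: the barrier in electronic energy above the reactant at its lowest located minimum at B3LYP-D3(BJ)/def2-SVP in the gas phase for the 3-(trifluoromethyl)phenyl member, 22.0 kcal/mol, and that for the 4-chlorophenyl member, 21.2 kcal/mol, are about the same.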